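Between the two sides of `CO[C:2](=[O:3])[CH-:5][N+:1]#[C:6]c1ccccc1F>>CO[c:2]1[o:3][c:6](-c2ccccc2F)[n:1][cH:5]1`, one new bond has to be made, C6-O3, and no bond has to be broken. The step drawn here, read from left to right, is a ring closure of a C-acyl nitrile ylide to an oxazole.

Which other bonds are touched by that closure? C2-O3 is drawn double in the ester group on the left and drops to a single bond in the ring on the right. C6-N1 is drawn triple on the left and double on the right. C5-C2 is a single bond on the left and gains double-bond character in the ring.

What sits on the reacting atoms? C6 carries the fluorinated phenyl ring. O3 is the carbonyl oxygen of the ester group, and its neighbour C2 also bears the methoxy group. C2 is joined to C5, the carbon with the formal negative charge, and C5 is joined to N1, the nitrogen with the formal positive charge. N1 is joined to C6, so the chain O3, C2, C5, N1, C6 can close on itself. The product holds a five-membered ring with one oxygen and one nitrogen.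

How far apart are C6 and O3 at the saddle point? The optimised structure has a C6-O3 distance of 2.24 Å at the transition state, against a C6-O3 distance of 1.39 Å at the product end of the path.

For the electrons and the bonds, the bond orders are of Wiberg's kind, in the IAO basis and the charges are IAO charges, at B3LYP-D3(BJ)/def2-SVP. What charges do the two meeting atoms carry? They begin as C6 with a charge of 0.07 e at the reactant end of the path and O3 with a charge of -0.49 e. They arrive at the saddle point as C6 with a charge of 0.23 e at the transition state and O3 with a charge of -0.51 e.

How far has the new bond come? C6-O3 stands at 20% of its change in bond order. And the bonds around it? The saddle point shows C6-N1 with a bond order of 2.11, C2-O3 with a bond order of 1.51 and C5-C2 with a bond order of 1.21.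

Where does that place the saddle point between the two ends? The saddle point is early, and along the path the bonds change in one stage.

How high is the climb? Here the level is ωB97M-V/def2-TZVP//B3LYP-D3(BJ)/def2-SVP in the gas phase, energies are told in free energy (low modes after Grimme, 1 atm) and a barrier is measured from the minimum at the reactant end of the path, save where something else is named. The calculation finds a 6.6 kcal/mol barrier at ωB97M-V/def2-TZVP//B3LYP-D3(BJ)/def2-SVP in the gas phase, in free energy (low modes after Grimme, 1 atm), above the minimum at the reactant end of the path.

Does a surrounding continuum change the climb? At B3LYP-D3(BJ)/def2-SVP, in electronic energy, the SMD (solvation model based on density) continuum model of acetonitrile in place of the gas phase raises the barrier, counted from the reactant at its lowest located minimum, by 1.9 kcal/mol.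

Where does the step end? The ring lies at a reaction energy of -24.4 kcal/mol at ωB97M-V/def2-TZVP//B3LYP-D3(BJ)/def2-SVP in the gas phase, in free energy (low modes after Grimme, 1 atm), between the minima at the two ends of the path.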